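`CC[C:9]#[N+:7][CH2-:1].CC(C)(C)[C:3]#[CH:6]>>CC[C:9]1=[N:7][CH2:1][C:3](C(C)(C)C)=[CH:6]1`

`CC[C:9]#[N+:7][CH2-:1].O=[N+]([O-])c1ccc([C:3]#[CH:6])cc1>>CC[C:9]1=[N:7][CH2:1][C:3](c2ccc([N+](=O)[O-])cc2)=[CH:6]1`

Taken from left to right as drawn, the one reaction is a 1,3-dipolar cycloaddition of a nitrile ylide to an alkyne and so is the other.

Both the tert-butyl member and the 4-nitrophenyl member start from the same nitrile ylide, `CC[C:9]#[N+:7][CH2-:1]`. It has a methylene end C1 with a formal negative charge, N7 with a formal positive charge, and the nitrile carbon C9, which carries an ethyl group. Its partner on the left-hand side is a terminal alkyne: `CC(C)(C)[C:3]#[CH:6]` in the tert-butyl member and `O=[N+]([O-])c1ccc([C:3]#[CH:6])cc1` in the 4-nitrophenyl member. In each alkyne, C6 is the end carbon with the hydrogen on it and C3 is the inner carbon. The right-hand side is one molecule: `CC[C:9]1=[N:7][CH2:1][C:3](C(C)(C)C)=[CH:6]1` in the tert-butyl member and `CC[C:9]1=[N:7][CH2:1][C:3](c2ccc([N+](=O)[O-])cc2)=[CH:6]1` in the 4-nitrophenyl member. Its five-membered ring is made up of C9, N7, C1, C3 and C6. Two bonds are new there: C9-C6 forms and C1-C3 forms. The triple bond C6-C3 is drawn as a double bond on the right-hand side, and the carbon-nitrogen triple bond of the ylide is drawn as a double bond in the ring. Nothing on the left-hand side is cut outright, and the two formal charges are gone.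

The one group that is changed is the substituent on C3: tert-butyl in one member, 4-nitrophenyl in the other. On both sides it sits directly on an atom whose bonds change: the inner alkyne carbon on the left, the ring carbon bonded to C1 and C6 on the right. In the 4-nitrophenyl group a benzene ring carbon is attached to C3, and the nitro group stands at the para position of that benzene ring, away from the atoms whose bonds change.

Only the medium changes; the reaction energies stay electronic and at B3LYP-D3(BJ)/def2-SVP; reactants and products keep their gas-phase structures, and the solvent model is applied to these in a single-point calculation; for both members the reaction energy is taken between the separate, relaxed molecules of the two sides, right-hand side less left-hand side; lower means further towards the negative; at 1.0 kcal/mol or less apart, two reaction energies are too close to call.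

The tert-butyl member's reaction energy in the gas phase amounts to -93.2 kcal/mol, the 4-nitrophenyl member's to -95.1 kcal/mol; the difference comes to 1.9 kcal/mol, and the lower value belongs to the 4-nitrophenyl member.

In a conductor-like polarizable continuum model of toluene the reaction energy of the tert-butyl member is -92.7 kcal/mol and that of the 4-nitrophenyl member -95.0 kcal/mol; the difference comes to 2.3 kcal/mol, and the lower value belongs to the 4-nitrophenyl member.

The difference, the 4-nitrophenyl member's reaction energy less the tert-butyl member's, is what a formal exchange would cost or give: the 4-nitrophenyl member's reaction forwards together with the tert-butyl member's backwards.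

The step from the gas phase to the conductor-like model of toluene changes the reaction energy of the tert-butyl member by +0.5 kcal/mol and that of the 4-nitrophenyl member by +0.1 kcal/mol; with its sign, the difference is -1.9 kcal/mol before and -2.3 kcal/mol after the change, 0.4 kcal/mol apart.

Within the class (175 counted pairs from 187 reactions), the median shift of a reaction energy is 0.6 kcal/mol in size, the median change of a difference 0.2 kcal/mol; eight in ten differences change by 0.3 kcal/mol or less; a lower member can be named in the gas phase in 99 pairs: in the conductor-like model of toluene the same member is lower in 93, the other in none, and the call is too close in 6; that count includes this pair.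

Given a further pair from this class, carry the difference in the gas phase over unchanged; eight times out of ten the difference in the conductor-like model of toluene lies within 0.3 kcal/mol of that; of the 99 ranked pairs the ranking survives in 93; for a single reaction energy the median shift is 0.6 kcal/mol, two times the difference's 0.2 kcal/mol or more; agreement between the two settings is counted; the accuracy of the continuum model is a separate matter.

This pair's own difference changes by 0.4 kcal/mol between the two settings, outside the rule's 0.3 kcal/mol; the 4-nitrophenyl member stays the lower member, in the gas phase and in the conductor-like model of toluene.

How often such an estimate holds was counted on some computed cases of the class; for further cases it may hold less often.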